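`Clc1ccccc1[N:4]=[N+:1]=[N-:9].C[Se][CH:3]=[CH2:8]`

The aryl ring sits on N4, the azide nitrogen that will bond to the alkene, and the methylselenyl group sits on C3, which leaves C8 as the bare methylene end. The 2-chlorophenyl case as drawn: `Clc1ccccc1[N:4]=[N+:1]=[N-:9].C[Se][CH:3]=[CH2:8]>>C[Se][C@H:3]1[N:4](c2ccccc2Cl)[N:1]=[N:9][CH2:8]1`. All four members take the same alkene, `C=C[Se]C`. The azides are `[N-]=[N+]=Nc1ccccc1Cl`, `[N-]=[N+]=Nc1cccc(Cl)c1`, `[N-]=[N+]=Nc1cccc([N+](=O)[O-])c1` and `[N-]=[N+]=Nc1ccc([N+](=O)[O-])cc1`, in that order.

Two bonds form, N4-C3 and N9-C8, and N1 stays in the middle of the old azide chain. The new ring runs through N4, N1, N9, C8 and C3, so it has five atoms. N4-N1 drops to a single bond, and C3-C8 drops to a single bond as well.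

Only the ring substituent changes, and the members group in two ways. Two carry chlorine and two carry a nitro group. By place, the 2-chlorophenyl member has its chlorine on the carbon right beside the one bearing N4. The 3-chlorophenyl and 3-nitrophenyl members have the group one carbon round from there. The 4-nitrophenyl member has it straight across the ring from N4.

The forecaster reasoned that the selenium lone pair would make the alkene the electron-rich partner and the azide the electron-poor one. It reasoned that anything on the ring pulling density from the azide nitrogens would ease the addition. Both nitro azides were expected to have lower barriers than both chloro azides, because a nitro group should be the stronger acceptor. The forecaster expected that the 4-nitrophenyl member would come lowest, because a para nitro group should pull through conjugation as well as induction. A meta nitro group should pull by induction alone. Chlorine was thought to pull about equally from either position. The forecaster reasoned that a chlorine beside N4 would hamper its approach to C3, and that a twisted aryl ring would weaken the link to the azide. The forecaster expected that the 3-chlorophenyl member would come third and the 2-chlorophenyl member last.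

Time for the calculation. The setting, unless another is named: electronic energy, ωB97M-V/def2-TZVP//B3LYP-D3(BJ)/def2-SVP, the gas phase, with a barrier measured from the separated molecules. The blind forecast that the barriers would rise in the order the 4-nitrophenyl member, the 3-nitrophenyl member, the 3-chlorophenyl member and the 2-chlorophenyl member does not hold: in rising order of the barrier in electronic energy above the separated molecules at ωB97M-V/def2-TZVP//B3LYP-D3(BJ)/def2-SVP in the gas phase: the 2-chlorophenyl member, 17.8 kcal/mol; the 4-nitrophenyl member, 19.0 kcal/mol, and the 3-nitrophenyl member, 19.2 kcal/mol, and the 3-chlorophenyl member, 19.6 kcal/mol, about the same. The four barriers span a range of 1.8 kcal/mol between the lowest and the highest value of the barrier in electronic energy above the separated molecules at ωB97M-V/def2-TZVP//B3LYP-D3(BJ)/def2-SVP in the gas phase in the series.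

Next, the reaction energy of each member. In rising order of the reaction energy in electronic energy between the separate, relaxed molecules of the two sides at ωB97M-V/def2-TZVP//B3LYP-D3(BJ)/def2-SVP in the gas phase: the 4-nitrophenyl member, -32.6 kcal/mol, and the 3-nitrophenyl member, -32.5 kcal/mol, and the 3-chlorophenyl member, -31.9 kcal/mol, and the 2-chlorophenyl member, -31.8 kcal/mol, about the same.

Now to the saddle point itself. Bond orders are Wiberg bond orders in the IAO basis and charges are IAO charges, at B3LYP-D3(BJ)/def2-SVP. The transition state is early in all four members. How far have the forming bonds come? The two forming bonds have made 35% of their change in bond order on average at the transition state of the 2-chlorophenyl member, and the two forming bonds have made 34% of their change in bond order on average at the transition state of the 3-chlorophenyl member. For the nitro pair, the two forming bonds have made 34% of their change in bond order on average at the transition state of the 3-nitrophenyl member, and the two forming bonds have made 34% of their change in bond order on average at the transition state of the 4-nitrophenyl member.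

How evenly do the two bonds change? The chloro pair shows a synchronicity of 0.76 at the transition state of the 2-chlorophenyl member and a synchronicity of 0.77 at the transition state of the 3-chlorophenyl member. The nitro pair shows a synchronicity of 0.76 at the transition state of the 3-nitrophenyl member and a synchronicity of 0.74 at the transition state of the 4-nitrophenyl member.

Which of the two bonds has moved on? At the transition state of the 2-chlorophenyl member, N9-C8 is further along than N4-C3, and N9-C8 is further along than N4-C3 at the transition state of the 3-chlorophenyl member. For the nitro azides, N9-C8 is further along than N4-C3 at the transition state of the 3-nitrophenyl member, and at the transition state of the 4-nitrophenyl member, N9-C8 is further along than N4-C3.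

Last thing to note down is the distance itself. The optimised chloro structures have N9-C8 measuring 2.04 Å at the transition state of the 2-chlorophenyl member and N9-C8 measuring 2.05 Å at the transition state of the 3-chlorophenyl member. The optimised nitro structures have N9-C8 measuring 2.04 Å at the transition state of the 3-nitrophenyl member and N9-C8 measuring 2.03 Å at the transition state of the 4-nitrophenyl member.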